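The reactant end of the path holds two molecules. One is `FC(F)(F)[C:5]#[N+:4][O-:8]`: C5 bears the trifluoromethyl group and is joined by a triple bond to N4, and N4 is joined to O8. The formal charges are plus on N4 and minus on O8. The other is `CCOC(=O)[C:1]#[CH:6]`: a triple bond links C1 and C6, C1 bears the ester group, and C6 bears a hydrogen. The reaction as drawn is `FC(F)(F)[C:5]#[N+:4][O-:8].CCOC(=O)[C:1]#[CH:6]>>CCOC(=O)[c:1]1[c:5](C(F)(F)F)[n:4][o:8][cH:6]1`. As drawn, from left to right, this step is a 1,3-dipolar cycloaddition of a nitrile oxide to an alkyne.

Reading the two sides against each other gives the bonds at stake. Two bonds form, C5-C1 and O8-C6, and each molecule is tied to the other at two atoms. The product holds a five-membered ring, walked round as C1, C5, N4, O8, C6 and back to C1. C5-N4 and C1-C6, triple bonds on the left of the arrow, stand as ring bonds on the right, and N4-O8 is a ring bond there too. In the ring, the ester group stands on C1, next to C5 with its trifluoromethyl group, and the hydrogen stands on C6, next to O8. The formal charges of the left side are gone on the right. What stays open is the path between the two sides: its height, the place of its transition state, and the state of the forming bonds there.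

What follows is electronic energy at B3LYP-D3(BJ)/def2-SVP in the gas phase, with each barrier counted from the complex of the two partners, wherever nothing else is named. By bond order is meant the Wiberg bond order in the IAO basis, by charge the IAO charge. The atoms to watch along the path are C5 with C1 and O8 with C6: once 3% of the stretch of the path in which the bonds change lies behind, the electronic energy at B3LYP-D3(BJ)/def2-SVP in the gas phase has come to 9.8 kcal/mol above the complex of the two partners; C5-C1 measures 2.51 Å (bond order 0.08), O8-C6 measures 2.51 Å (0.08). Where does the transition state lie? The transition state lies at 25% of the stretch of the path in which the bonds change. How high does it stand? The calculation finds a 13.8 kcal/mol barrier above the complex of the two partners, in electronic energy at B3LYP-D3(BJ)/def2-SVP in the gas phase. Beside that barrier stands a 15.8 kcal/mol barrier above the complex of the two partners, in electronic energy at ωB97M-V/def2-TZVP//B3LYP-D3(BJ)/def2-SVP in the gas phase. How far have the two forming bonds changed in bond order at that point? At the transition state the two forming bonds stand, on average, at 19% of their change in bond order; under 40% counts as early and over 60% as late, so it is early; the per cent of the stretch measures something else, the place on the way. Along the path the bonds change in one stage.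

Return to C5-C1 and O8-C6: once 50% of the stretch of the path in which the bonds change lies behind, the electronic energy at B3LYP-D3(BJ)/def2-SVP in the gas phase has come to 1.6 kcal/mol above the complex of the two partners; C5-C1 measures 1.91 Å (bond order 0.67), O8-C6 measures 2.06 Å (0.53). The point at 50% of that stretch is not the path's end: its energy stands 85.3 kcal/mol above the minimum at the product end of the path. The step has a reaction energy that comes to -83.7 kcal/mol between the minima at the two ends of the path, in electronic energy at B3LYP-D3(BJ)/def2-SVP in the gas phase.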